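A: Take the groups in `CCCCCCC[C@H]1OC2=C(C(=O)O[C@@H]2C)[C@@H](O)[C@@]1(C)[OH:6].Cn1cc[n+:8]([C:2](C)=O)c1.C[C:7](=O)[O-:9]>>CCCCCCC[C@H]1OC2=C(C(=O)O[C@@H]2C)[C@@H](O)[C@@]1(C)[O:6][C:2](C)=O.C[C:7](=O)[OH:9].Cn1cc[n:8]c1`. O6 is a hydroxyl oxygen on a ring carbon that also bears a methyl group, and the neighbouring ring carbon carries a second hydroxyl group.

B: And the other partners?

A: C2 is the acetyl carbon. It bears a methyl group and a carbonyl oxygen, and it is bonded to N8, the ring nitrogen with the formal positive charge in the acetyl methylimidazolium. O9 is an oxygen of the acetate, on C7, and it has the formal negative charge.

B: Which bonds change?

A: At the acetyl carbon, O6-C2 forms and C2-N8 breaks. At the proton, O6-H6 breaks and H6-O9 forms.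

A: What happens here is an acyl transfer from an acyl imidazolium ion to an alcohol, with a carboxylate taking the proton.

B: What is open, then? At the saddle point, how close is O6 to C2, and where does H6 stand between O6 and O9?

A: The saddle point shows lengths of 1.95 Å for O6-C2 and 1.09 Å for H6-O9 and 1.51 Å for C2-N8 and 1.37 Å for O6-H6 in the transition structure.

B: And on the two sides of that picture?

A: On one side lie a C2-N8 distance of 1.44 Å at the start of the path and an O6-H6 distance of 1.01 Å at the start of the path. On the other lie an O6-C2 distance of 1.37 Å in the path's last minimum and an H6-O9 distance of 0.98 Å at the product end.

B: What are the bond orders at the transition state?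

A: Here GFN2-xTB yielded the bond orders, of Wiberg's kind. At the acetyl carbon, the computation gives O6-C2 with a bond order of 0.35 at the transition state beside C2-N8 with a bond order of 0.83. At the proton, it has O6-H6 with a bond order of 0.23 beside H6-O9 with a bond order of 0.59.

B: What of C7-O9 in the acetate?

A: That bond appears as C7-O9 with a bond order of 1.27.

B: How high does the barrier lie?

A: Barriers are counted from the reactant-side minimum, in gas-phase electronic energy; at the reactant end the molecules lie together as one complex. The coordinates and energies were computed with OrbMol v2, a neural network potential. The potential was fitted to ωB97M-V with def2-TZVPD. A small network trained on similar steps at the potential's target DFT level corrected the electronic energies. The computation finds a barrier that comes to 11.0 kcal/mol. The start is one located arrangement of the partners, in one conformer, which need not be the lowest.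

B: And where does the step finish?

A: For the step as drawn, there is an energy of reaction of -10.9 kcal/mol from one end of the path to the other, where the products lie together as one complex. Zero-point energy is not part of the electronic energies, and a hydrogen moves in this step. The path ends with the imidazole off the carbon, and a shallow adduct in between cannot be ruled out at the reference level.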